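`Cc1ccc([C:2]2=[CH:7][CH:5]=[CH:1][C@H:8]2[SiH3:4])cc1`

The bond to make is Si4-C2 and the bond to break is Si4-C8, as drawn in `Cc1ccc([C:2]2=[CH:7][CH:5]=[CH:1][C@H:8]2[SiH3:4])cc1>>Cc1ccc([C@:2]2([SiH3:4])[CH:7]=[CH:5][CH:1]=[CH:8]2)cc1`. The step drawn here, read from left to right, is a [1,5]-sigmatropic shift of a silyl group around a cyclopentadiene ring.

The reactant is a cyclopentadiene ring of five carbons. Going round it, the atoms run C2, C7, C5, C1, C8, and C8 is joined back to C2. As drawn, C2-C7 and C5-C1 are the double bonds of the ring, while C7-C5 and C8-C1 are single bonds. C8 is the one saturated ring carbon. It bears a hydrogen and the silyl group, whose silicon is Si4 and carries three hydrogens of its own. With four different groups on it, C8 is a stereocentre as drawn. Its ring neighbour C2 bears the para-tolyl group and no hydrogen, and this aryl ring has its methyl group opposite the point of attachment. C7, C5 and C1 each bear one hydrogen.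

The silyl group has to pass from C8 to the neighbouring C2, one ring position along. With that change, the double bonds of the ring must shift as well. C2-C7 drops to a single bond and C5-C1 drops to a single bond. C8-C1 rises to a double bond and C7-C5 rises to a double bond. The five-membered ring stays whole.

The product has C2 as its saturated ring carbon, bearing both the silyl group and the para-tolyl group, while C8 is now a doubly bonded ring carbon with its one hydrogen.

On geometries from B3LYP-D3(BJ)/def2-SVP throughout: electronic energies in the gas phase, with barriers from the reactant at its lowest located minimum. At M06-2X/def2-TZVP this step's barrier is 13.8 kcal/mol, at ωB97M-V/def2-TZVP 14.4 kcal/mol: a move by +0.6 kcal/mol. Over 212 steps of the class, computed alike, that change has a median of +1.0 kcal/mol; its middle eight tenths run from +0.7 kcal/mol to +1.1 kcal/mol: this step lies under the lower end of that span. A next step of this class computed alike: its barrier at M06-2X/def2-TZVP plus the class's median, give or take 0.3 kcal/mol, is what to expect at ωB97M-V/def2-TZVP: it held in eight of ten or more of these steps. Tried on this step: 14.8 kcal/mol expected, 14.4 kcal/mol found at ωB97M-V/def2-TZVP: off by 0.4 kcal/mol, outside the allowance.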